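A careful reader trusts the drawing before anything else: `c1c(F)cc(F)cc1NC(=O)N(c1n(C)nc(C(C)(C)C)[c:5]1)C[CH:4]=[CH2:7]>>c12N(C[CH:4][CH2:7][c:5]2c(C(C)(C)C)nn1C)C(Nc1cc(F)cc(F)c1)=O`. C5 belongs to a five-membered ring with two adjacent nitrogens, and it carries no hydrogen. One ring neighbour of C5 bears a tert-butyl group; the other bears the nitrogen that holds the allyl chain. That same nitrogen also holds a carbonyl group, linked through a further nitrogen to a difluorophenyl ring. In the chain, C4 is the inner alkene carbon, joined to the methylene on nitrogen, and C7 is the terminal methylene end.

The drawing shows an attack of an aryl radical on an allyl group that closes a six-membered ring.

What has to change? C7-C5 forms, and C7-C4 turns into a single bond. No bond breaks as drawn. The radical carbon is drawn as C5 in the reactant and as C4 in the product.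

The drawing says nothing about the saddle point, and that has to be known next. How far apart are C7 and C5 there, and how long is C7-C4? The calculation shows C7-C5 at 2.32 Å at the saddle and a C7-C4 distance of 1.35 Å at the transition state. Lengths mean little alone, so what are they to be read against? The optimised structures have C7-C4 measuring 1.32 Å in the path's first minimum, a C7-C4 distance of 1.50 Å at the product end of the path and a C7-C5 distance of 1.50 Å at the product end of the path.

Energies cannot be read off any drawing, so the terms need fixing. To fix them, gas-phase free energy (low modes after Grimme, at 298 K and 1 atm) is meant, measured from the path's first minimum. A neural network potential named OrbMol v2 produced the geometries and energies. How high is the step, then? It has a barrier that comes to 5.5 kcal/mol. And what is the balance between the two sides? The calculation returns a reaction energy that comes to -40.2 kcal/mol between the two end minima. The path was followed from one starting conformer. The potential was trained to match ωB97M-V in def2-TZVPD.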